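Let us stand at the reactant end of the path, where every bond is still as drawn, and simply look at the molecule. The reactant is `N[CH:2]([NH:3][N:7]=O)[CH3:5]`. You see C2 at the middle of it: it carries an amino group, the methyl carbon C5, and N3. N3 bears a hydrogen and is bonded to N7, and N7 is the nitrogen of the nitroso group.

Now look at the product side, `[H]/[N:3]=[CH:2]/N` and `O=[N:7][CH3:5]`. What must happen to get there? The methyl carbon ends up on the nitroso nitrogen, so C5-N7 forms. The methyl group leaves its old neighbour, so C2-C5 breaks. The nitroso group leaves its old neighbour too, so N3-N7 breaks. What remains of the skeleton keeps C2 and N3, and C2-N3 rises to a double bond. Count the atoms involved: C2, N3, N7 and C5. At the transition state the reacting atoms form a ring of four atoms.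

That leaves you with questions which the drawing alone does not settle. Where on the path does the transition state lie? How far has each of the three bonds come when the molecule gets there? Does the path run in a single stage? And how high is the climb?

Two conventions, then we walk. For the bookkeeping of bonds, the charges are IAO charges and the bond orders are of Wiberg's kind, in the IAO basis. For the energies, unless something else is named, an energy here is an electronic energy at B3LYP-D3(BJ)/def2-SVP in the gas phase, and a barrier is counted from the minimum at the reactant end of the path.

Take a point on the way up and look at the four-membered arrangement, keeping an eye on the two old bonds and on the gap between methyl carbon and nitroso nitrogen: at 26% of the stretch of the path in which the bonds change the electronic energy at B3LYP-D3(BJ)/def2-SVP in the gas phase is 54.6 kcal/mol above the minimum at the reactant end of the path, with C5-N7 at 2.36 Å (bond order 0.07), C2-C5 at 1.92 Å (0.80), N3-N7 at 1.64 Å (0.87).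

What do you look at next? The top itself. As for its place, the transition state comes at 46% of the stretch of the path in which the bonds change. How does that count in terms of the bonds? The answer of the calculation is that judged by how far the bond changes have come, the transition state is central. Is the new bond level with the two old ones there? For the carbon-carbon bond, at the transition state, C2-C5 is further along than C5-N7. For the nitrogen-nitrogen bond, N3-N7 is further along than C5-N7 at the transition state.

You can also ask each bond separately where its own midpoint falls. In the computed path N3-N7 reaches half of its change at 40% of the stretch of the path in which the bonds change, and C2-C5 reaches half of its change at 41% of that stretch. For the new bond, C5-N7 reaches half of its change at 54% of that stretch. And the number of stages? Here the path has a single stage.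

Now the height. The saddle point stands at a barrier of 71.2 kcal/mol in electronic energy above the minimum at the reactant end of the path at B3LYP-D3(BJ)/def2-SVP in the gas phase. A second level on the same geometry yields a barrier of 78.1 kcal/mol in electronic energy above the minimum at the reactant end of the path at ωB97M-V/def2-TZVP//B3LYP-D3(BJ)/def2-SVP in the gas phase.

Finally, go over the top and look once more at the same three distances, now asking what is left of the old links to C2 and N3 and what the methyl carbon has found at N7: at 76% of the stretch of the path in which the bonds change the electronic energy at B3LYP-D3(BJ)/def2-SVP in the gas phase is 51.7 kcal/mol above the minimum at the reactant end of the path, with C5-N7 at 1.95 Å (bond order 0.76), C2-C5 at 2.60 Å (0.03), N3-N7 at 2.14 Å (0.19).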